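`C[C:3](C)=[CH:6]F.Clc1ccc([C:4](=[O:10])[O:1][OH:8])cc1>>C[C:3]1(C)[C@H:6](F)[O:8]1.Clc1ccc([C:4]([OH:10])=[O:1])cc1`

`C[C:3](C)=[CH:6]Br.Clc1ccc([C:4](=[O:10])[O:1][OH:8])cc1>>C[C:3]1(C)[C@H:6](Br)[O:8]1.Clc1ccc([C:4]([OH:10])=[O:1])cc1`

The two reactions drawn here belong to one class: read from left to right, each is an epoxidation of an alkene by a peracid (the Prilezhaev reaction).

The fluoro member and the bromo member share their peracid and the carbon skeleton of their alkene. The peracid is a benzene ring with a chlorine atom para to the carbonyl carbon C4; C4 carries the doubly bonded O10 and the singly bonded O1, and O1 continues to O8, which bears H8. In the alkene, C3 carries two methyl groups and is doubly bonded to C6, which bears one hydrogen atom and the halogen.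

The bond changes are the same in the two reactions as drawn. O8 leaves the peracid and bridges the alkene carbons: C3-O8 and C6-O8 form, and O8-O1 breaks. H8 passes to the carbonyl oxygen: O8-H8 breaks and H8-O10 forms. C3-C6 drops to a single bond. Within the acid part, O1-C4 rises to a double bond and C4-O10 drops to a single bond.

The one group that is changed is the halogen on C6: fluorine in the fluoro member, bromine in the bromo member. It sits directly on C6, one of the two alkene carbons that form a bond to O8, and it remains on C6 throughout. The alkene of each member becomes an epoxide, a three-membered ring of two carbons and one oxygen. The peracid becomes the chlorinated benzoic acid, the same product for both members, with O1 as its carbonyl oxygen and O10 with the former H8 as its hydroxyl group.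

Each structure is the one optimised in the gas phase, and the solvent model is laid on it by a single point; every barrier below is an electronic energy at B3LYP-D3(BJ)/def2-SVP; both members' barriers are counted from the separated molecules; two barriers that lie 1.0 kcal/mol or less apart count as too close to call.

The fluoro member's barrier stands at 9.4 kcal/mol and the bromo member's at 11.4 kcal/mol in the gas phase; the fluoro member's is the lower by 2.0 kcal/mol.

In a conductor-like polarizable continuum model of toluene, the fluoro member has a barrier of 8.2 kcal/mol and the bromo member one of 10.5 kcal/mol: the two lie 2.3 kcal/mol apart, and the fluoro member has the lower barrier.

The fluoro member's barrier moves by -1.2 kcal/mol from the gas phase to the conductor-like model of toluene, the bromo member's by -0.9 kcal/mol; taken as the bromo member's barrier less the fluoro member's, the gap is +2.0 kcal/mol in the gas phase and +2.3 kcal/mol in the conductor-like model of toluene, a move of 0.3 kcal/mol.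

With 549 pairs of 402 reactions of this class counted, by size, the median move is 0.8 kcal/mol for a barrier and 0.3 kcal/mol for a gap, and eight gaps of ten move by 0.7 kcal/mol or less; 388 of the pairs have a gap that is called in the gas phase: in the conductor-like model of toluene the order is kept in 357 of these, turned round in none and too close to call in 31; this pair is one of those counted.

For a further pair of this class, the gap in the gas phase stands for the gap in the conductor-like model of toluene, give or take 0.7 kcal/mol in eight cases of ten; a single barrier is another matter: its median move, 0.8 kcal/mol, is at least twice the gap's, 0.3 kcal/mol; what is counted is how the change of medium carries through a pair, not the error of the continuum model.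

With 0.3 kcal/mol, the move of this pair's gap lies within the 0.7 kcal/mol that eight of ten keep; and the order stands: the lower barrier is the fluoro member's in the gas phase and in the conductor-like model of toluene.

How often such an estimate holds was counted on some computed cases of the class; for further cases it may hold less often.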